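`N#C[C:7]1=[C:9](C#N)[C@H:5]2[CH2:4][CH2:2][C@@H:11]1[CH:6]=[C:1]2c1ccccc1>>N#C[c:7]1[c:9](C#N)[cH:5][c:1](-c2ccccc2)[cH:6][cH:11]1.[CH2:4]=[CH2:2]`

`N#C[C:7]1=[C:9](C#N)[C@@H:5]2[CH2:4][CH2:2][C@H:11]1[CH:6]=[C:1]2C1CC1>>N#C[c:7]1[c:9](C#N)[cH:5][c:1](C2CC2)[cH:6][cH:11]1.[CH2:4]=[CH2:2]`

Each of the two reactions drawn here, read from left to right, is a retro-Diels-Alder loss of an alkene from a bicyclooctadiene to an arene.

The reacting frame is the same in the phenyl member and the cyclopropyl member: a bicyclic carbon skeleton with bridgeheads C5 and C11, joined by three bridges. One bridge is the alkene unit C9-C7, and each of its carbons carries a cyano group. Another is the saturated unit C4-C2, made of two methylene carbons. The remaining bridge is the alkene unit C6-C1, with C6 bonded to C11 and C1 bonded to C5. In each reaction, two bonds break, C5-C4 and C11-C2, and no bond forms between atoms that were unbonded. The methylene carbons leave as ethene, in which C2-C4 rises to a double bond. The atoms C5, C9, C7, C11, C6 and C1 stay linked in one ring, and this ring is the arene of the product. The one group that differs stands on C1: a phenyl group in the phenyl member, a cyclopropyl group in the cyclopropyl member. C1 is an alkene carbon bonded to the bridgehead C5, so the group sits next to an atom of the breaking bond C5-C4, and neither breaking bond ends on C1 itself. Each arene keeps this group on C1, which lies opposite C7 in the ring, and keeps the cyano groups on C7 and C9.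

The two barriers have one kind of zero: the reactant at its lowest located minimum; no lower barrier is named where the two lie within 1.0 kcal/mol; the numbers compared are electronic energies in the gas phase; the geometries come from B3LYP-D3(BJ)/def2-SVP for both levels. At M06-2X/def2-TZVP the calculation gives 33.5 kcal/mol for the phenyl member and 34.6 kcal/mol for the cyclopropyl member: the phenyl member has the lower one, by 1.1 kcal/mol. At ωB97M-V/def2-TZVP the barrier is 36.6 kcal/mol for the phenyl member and 37.6 kcal/mol for the cyclopropyl member; with 1.0 kcal/mol between the two, the barriers are too close to call. The barriers move by +3.1 kcal/mol for the phenyl member and by +3.0 kcal/mol for the cyclopropyl member between M06-2X/def2-TZVP and ωB97M-V/def2-TZVP: the gap (the cyclopropyl member's barrier less the phenyl member's) goes from +1.1 kcal/mol to +1.0 kcal/mol and so moves by 0.1 kcal/mol. Among 86 counted pairs that 83 reactions of the class form, a barrier's move has a median size of 3.2 kcal/mol, a gap's move one of 0.1 kcal/mol, and eight of ten gaps move by no more than 0.3 kcal/mol; where the gap is called at M06-2X/def2-TZVP, in 38 pairs, the order holds at ωB97M-V/def2-TZVP in 35, turns in none and is too close to call in 3; this pair is one of those counted. When a further pair of the class is taken up, carry the gap over from M06-2X/def2-TZVP to ωB97M-V/def2-TZVP unchanged and allow 0.3 kcal/mol, which covers eight cases of ten; a single barrier is another matter: its median move, 3.2 kcal/mol, is at least twice the gap's, 0.1 kcal/mol; what is counted is how the change of level carries through a pair, not the error of either level. The gap of this pair moves by 0.1 kcal/mol, which lies within the 0.3 kcal/mol of eight in ten; the pair's order, called at M06-2X/def2-TZVP, comes too close to call at ωB97M-V/def2-TZVP.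

How often such an estimate holds was counted on some computed cases of the class; for further cases it may hold less often.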